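The exam question: which paths lead from the diene `CC(=O)O/[CH:5]=[CH:9]/[CH:6]=[CH2:3]` and the alkene `O=C[C:7](Br)=[CH2:2]` to a cyclohexene, and how do their transition states and barriers compare?

In the diene, C5 carries the acetoxy group and is doubly bonded to C9; C9 is joined to C6, and C6 is doubly bonded to the methylene end C3. In the alkene, C7 carries both the bromine and the formyl group and is doubly bonded to the methylene end C2. The diene ends are C3 and C5, the alkene ends C2 and C7, so two pairings exist. In the ortho pairing, C3-C2 and C5-C7 form, and the carbon with the acetoxy group ends up bonded to the carbon with the bromine. In the meta pairing, C3-C7 and C5-C2 form, and C2 stands between those two carbons in the ring. Either way a ring of six atoms closes, C6-C9 rises to a double bond, and C3-C6, C9-C5 and C2-C7 drop to single bonds. Each pairing comes as an endo and an exo path, four paths in all. On all four, the reacting atoms form a ring of six atoms at the transition state, with the diene s-cis. Three questions stay open: how long are the two forming bonds on each path, how high is each barrier, and which new bond has come further?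

The bond orders are of Wiberg's kind, in the IAO basis, at B3LYP-D3(BJ)/def2-SVP. For the energies, the level is ωB97M-V/def2-TZVP//B3LYP-D3(BJ)/def2-SVP in the gas phase and the energies are given in electronic energy, unless something else is named; a barrier is counted from the separated molecules.

Take the endo ortho path, which leads to `CC(=O)O[C@@H:5]1[CH:9]=[CH:6][CH2:3][CH2:2][C@:7]1(Br)C=O`. Its optimised saddle point has 2.02 Å for C3-C2 and 2.76 Å for C5-C7 at the transition state of the endo ortho path, and on average the two forming bonds stand at 31% of their change in bond order. This path has a barrier on the endo ortho path of 14.0 kcal/mol in electronic energy above the separated molecules at ωB97M-V/def2-TZVP//B3LYP-D3(BJ)/def2-SVP in the gas phase. Its product side comes to a reaction energy of -48.0 kcal/mol in electronic energy between the separate, relaxed molecules of the two sides at ωB97M-V/def2-TZVP//B3LYP-D3(BJ)/def2-SVP in the gas phase on the endo ortho path.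

Next, the exo meta path, which leads to `CC(=O)O[C@H:5]1[CH:9]=[CH:6][CH2:3][C@:7](Br)(C=O)[CH2:2]1`. The calculation finds 2.45 Å for C3-C7 and 2.07 Å for C5-C2 at the transition state of the exo meta path, and on average the two forming bonds stand at 35% of their change in bond order. This path shows a barrier on the exo meta path of 16.5 kcal/mol in electronic energy above the separated molecules at ωB97M-V/def2-TZVP//B3LYP-D3(BJ)/def2-SVP in the gas phase. Its product side comes to a reaction energy of -48.5 kcal/mol in electronic energy between the separate, relaxed molecules of the two sides at ωB97M-V/def2-TZVP//B3LYP-D3(BJ)/def2-SVP in the gas phase on the exo meta path.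

The exo ortho path leads to `CC(=O)O[C@@H:5]1[CH:9]=[CH:6][CH2:3][CH2:2][C@@:7]1(Br)C=O`. Its computed saddle point has 2.02 Å for C3-C2 and 2.76 Å for C5-C7 at the transition state of the exo ortho path, and on average the two forming bonds stand at 32% of their change in bond order. This path has a barrier on the exo ortho path of 14.9 kcal/mol in electronic energy above the separated molecules at ωB97M-V/def2-TZVP//B3LYP-D3(BJ)/def2-SVP in the gas phase. Its product side comes to a reaction energy of -46.6 kcal/mol in electronic energy between the separate, relaxed molecules of the two sides at ωB97M-V/def2-TZVP//B3LYP-D3(BJ)/def2-SVP in the gas phase on the exo ortho path.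

The endo meta path leads to `CC(=O)O[C@H:5]1[CH:9]=[CH:6][CH2:3][C@@:7](Br)(C=O)[CH2:2]1`. Here the saddle point has 2.46 Å for C3-C7 and 2.07 Å for C5-C2 at the transition state of the endo meta path, and on average the two forming bonds stand at 34% of their change in bond order. This path shows a barrier on the endo meta path of 15.2 kcal/mol in electronic energy above the separated molecules at ωB97M-V/def2-TZVP//B3LYP-D3(BJ)/def2-SVP in the gas phase. Its product side comes to a reaction energy of -49.3 kcal/mol in electronic energy between the separate, relaxed molecules of the two sides at ωB97M-V/def2-TZVP//B3LYP-D3(BJ)/def2-SVP in the gas phase on the endo meta path.

Now the two ortho paths side by side: the barrier in electronic energy above the separated molecules at ωB97M-V/def2-TZVP//B3LYP-D3(BJ)/def2-SVP in the gas phase of the exo ortho path and that of the endo ortho path lie 0.9 kcal/mol apart, which counts as about the same. The endo ortho path and the exo ortho path lie too close to name a winner. Within the endo pair, the barrier in electronic energy above the separated molecules at ωB97M-V/def2-TZVP//B3LYP-D3(BJ)/def2-SVP in the gas phase on the endo ortho path, 14.0 kcal/mol, is lower than that on the endo meta path, 15.2 kcal/mol. Within the exo pair, the barrier in electronic energy above the separated molecules at ωB97M-V/def2-TZVP//B3LYP-D3(BJ)/def2-SVP in the gas phase on the exo ortho path, 14.9 kcal/mol, is lower than that on the exo meta path, 16.5 kcal/mol. Across all four paths the calculation has a range of 2.5 kcal/mol between the lowest and the highest value of the barrier in electronic energy above the separated molecules at ωB97M-V/def2-TZVP//B3LYP-D3(BJ)/def2-SVP in the gas phase in the series. The highest barrier in electronic energy above the separated molecules at ωB97M-V/def2-TZVP//B3LYP-D3(BJ)/def2-SVP in the gas phase in the series is 16.5 kcal/mol, on the exo meta path.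

Where do the transition states stand along their paths? The transition state is early in all four paths. Which new bond has come further on each path? C3-C2 is further along than C5-C7 at the transition state of the endo ortho path, and at the transition state of the exo ortho path, C3-C2 is further along than C5-C7. For the meta pairing, at the transition state of the endo meta path, C5-C2 is further along than C3-C7, and at the transition state of the exo meta path, C5-C2 is further along than C3-C7. How evenly do the two bonds form on the four paths? In rising order of the synchronicity at the transition state: the endo ortho path, 0.45; the exo ortho path, 0.51; the endo meta path, 0.70, and the exo meta path, 0.72, about the same.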